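Question: for `OC[O:9][CH2:4][NH:8][CH3:1]>>OC[O:9][CH3:1].[NH:8]=[CH2:4]`, what would a reader of the bare structures forecast for the transition state and its barrier, and what does the calculation give?

The forecaster's first thought was that the methyl group should be handed from nitrogen to oxygen in the same event that splits the molecule. The drawn structures show what has to change. In the reactant `OC[O:9][CH2:4][NH:8][CH3:1]` the methyl carbon C1 is bonded to N8, N8 to the methylene carbon C4, and C4 to O9. In the products `OC[O:9][CH3:1]` and `[NH:8]=[CH2:4]` the methyl carbon is bonded to O9. C1-O9 forms, C1-N8 breaks, C4-O9 breaks, and C4-N8 rises to a double bond. The four reacting atoms make a ring of four at the transition state.

The forecaster reasoned that a methyl group should prefer to be handed over with the giving atom and the receiving atom on opposite sides of the carbon. It reasoned that a tether of one carbon between nitrogen and oxygen would pinch the angle at the methyl carbon. The forecaster pictured a methyl carbon with positive character and poor overlap to both partners. It thought that the hydroxymethyl group on the oxygen would make that oxygen a slightly weaker nucleophile, and that nothing in the reactant would steady the charge separation. On the barrier, the forecaster concluded that the price would be well above that of an ordinary thermal step.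

The forecaster judged that the bonds given up and the bonds won should roughly balance, so that the saddle point should be central. For the geometry it expected a clearly stretched bond between methyl carbon and nitrogen. The forecaster thought that the bond between the methylene carbon and the oxygen would be the less advanced of the two, since it expected the making of the imine to come behind the methyl shift.

Now the calculation, geometry before energy. The ring of four atoms at the saddle point shows C1-O9 at 1.98 Å and C1-N8 at 2.29 Å and C4-O9 at 1.64 Å at the transition state. For what comes next, by bond order is meant the Wiberg bond order in the IAO basis, by charge the IAO charge, at B3LYP-D3(BJ)/def2-SVP on the data set's geometries. The two bonds to the methyl carbon appear as C1-O9 with a bond order of 0.45 at the transition state and C1-N8 with a bond order of 0.44. The other side of the ring has C4-O9 with a bond order of 0.63 and C4-N8 with a bond order of 1.35. On the two breaking bonds: the bond order of C1-N8 at the transition state, 0.44, is smaller than that of C4-O9, 0.63, and C1-N8 is further along than C4-O9 at the transition state. In shares of the change, C1-N8 stands at 57% of its change in bond order at the transition state, and C4-O9 stands at 30% of its change in bond order. For the forming bond, C1-O9 stands at 45% of its change in bond order. Over the whole ring, on average the three forming and breaking bonds stand at 44% of their change in bond order. On the methyl carbon the calculation gives a charge of -0.23 e on C1. By this measure, which counts the carbon without its hydrogens, the forecaster's picture of a positive methyl carbon does not hold.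

The question of height needs a convention: barriers are counted from the reactant as the data set optimised it on its own; unless something else is named they are given in electronic energy, in the gas phase, at B3LYP-D3/TZVP. The energies are the RGD1 data set's own, at B3LYP-D3/TZVP; the set assigned the saddle point to this reaction with a trained classifier and reports no path followed from it at a DFT level; bond orders and charges are ours, at B3LYP-D3(BJ)/def2-SVP on the data set's geometries. For the forward step the calculation gives a barrier of 88.7 kcal/mol in electronic energy at B3LYP-D3/TZVP in the gas phase (above the reactant as the data set optimised it on its own). Between the two sides it gives a 20.1 kcal/mol reaction energy in electronic energy at B3LYP-D3/TZVP in the gas phase (between the molecules of the two sides, each as the data set optimised it on its own). At this level, with the products apart, the calculation puts the step further uphill than the rough balance of bonds that was forecast. For the way back it gives a reverse barrier in electronic energy at B3LYP-D3/TZVP in the gas phase (above the separate products, each as the data set optimised it on its own) that comes to 68.6 kcal/mol.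

The verdicts come item by item. On the height: the blind forecast of 58.0 kcal/mol for the barrier in electronic energy at B3LYP-D3/TZVP in the gas phase (above the reactant as the data set optimised it on its own) came out 30.7 kcal/mol too low. On the place of the saddle point: the blind forecast that the transition state would be central holds: the saddle point is central. On the bond from the methyl carbon to nitrogen: the blind forecast of 2.05 Å for C1-N8 at the transition state came out 0.24 Å too short. On the bond from the methylene carbon to oxygen: the forecast of 1.90 Å for C4-O9 came out 0.26 Å too long.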